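`C[N:3]=[CH2:4].N[CH:8]=[O:5]`

Two bonds have to be made: C4-C8 forms and N3-O5 forms. No bond is broken outright. C4-N3 drops to a single bond, and C8-O5 drops to a single bond as well.

Which molecules bring these atoms? The imine `C[N:3]=[CH2:4]` carries N3 and C4, joined by a double bond, with a methyl group on N3. The amide `N[CH:8]=[O:5]` carries C8 and O5, with an amino group on C8. The carbon end of one meets the carbon end of the other, and nitrogen meets oxygen.

What comes out? The product `C[N:3]1[O:5][CH:8](N)[CH2:4]1` is a ring of four members as drawn, in which N3 and O5 are neighbours and C8 keeps its amino group.

What does the crossing look like? At the saddle point the reacting atoms N3, C4, C8 and O5 form a ring of four atoms, and this structure was located at B3LYP-D3(BJ)/def2-SVP, as were the minima on both sides of it.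

How high is the barrier there, and what do other levels say on the same structures? A convention is needed before any energy is named: the level is B3LYP-D3(BJ)/def2-SVP in the gas phase and the energies are given in electronic energy, unless something else is named; a barrier is counted from the separated molecules.

With that settled, the barrier in electronic energy above the separated molecules in the gas phase, always with the saddle point and the minima on both sides as optimised at B3LYP-D3(BJ)/def2-SVP, comes to 76.7 kcal/mol at B3LYP-D3(BJ)/def2-SVP, 80.6 kcal/mol at B3LYP/def2-SVP and 81.6 kcal/mol at ωB97M-V/def2-TZVP.

How large is the shift against the geometry's own level when the same functional and basis set are used in a single point? In the calculation, going from B3LYP-D3(BJ)/def2-SVP to B3LYP/def2-SVP//B3LYP-D3(BJ)/def2-SVP, in electronic energy in the gas phase, raises the barrier, counted from the separated molecules, by 3.9 kcal/mol.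

And for the remaining level? Here going from B3LYP-D3(BJ)/def2-SVP to ωB97M-V/def2-TZVP//B3LYP-D3(BJ)/def2-SVP, in electronic energy in the gas phase, raises the barrier, counted from the separated molecules, by 4.9 kcal/mol.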